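Can you take me through this sulfonium ylide, from the one molecule on the left to the two on the right?

Gladly. Begin with what sits on or next to the reacting atoms in the molecule on the left, `C[S@@+:2]([CH2-:3])[CH2:1][CH2:6]c1ccc(Br)cc1`. S2 carries a formal positive charge, and C3 is a methylene end bearing a formal negative charge. C1 is a methylene group bonded to S2. Next to C1 stands C6, a benzylic carbon that holds H6 and a para-bromophenyl group. The right side has two neutral molecules: the sulfide `C[S:2][CH3:3]` and the alkene `Brc1ccc([CH:6]=[CH2:1])cc1`.

The step drawn here, read from left to right, is an alpha',beta elimination of a free sulfonium ylide over five centres, the ylide carbon taking the beta hydrogen, giving an alkene and a sulfide.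

Now take the bonds one at a time. H6-C3 is the new single bond on the product side, and C3 becomes a methyl carbon of the sulfide. H6-C6 breaks. C1-S2 breaks too, and this is the bond whose loss parts the one molecule into two: S2 and C3 belong to the sulfide, C1 and C6 to the alkene. C6-C1 rises to a double bond, with C1 as the methylene end of the alkene. The formal charges on S2 and C3 are gone on the product side.

The two reaction energies told here are taken between the separate, relaxed molecules of the two sides, as the product side's energy less the reactant side's; a single level serves throughout, B3LYP-D3(BJ)/def2-SVP in the gas phase, for geometries and harmonic frequencies too; the class is one in which one molecule becomes two. This step's reaction energy: -32.7 kcal/mol in electronic energy, -33.9 kcal/mol with zero-point energy; the correction is -1.2 kcal/mol. Splitting one molecule into two turns some vibrations into free motion; each vibration holds zero-point energy even at absolute zero, and the product side carries less of that energy. Leaving the class aside and counting all 8,144 computed steps in which one molecule becomes two, none larger than 24 non-hydrogen atoms, the middle one of the corrections is -3.8 kcal/mol; four in five stay between -5.0 kcal/mol and -2.4 kcal/mol; where no class is known, take 3.8 kcal/mol off the electronic reaction energy and keep a margin of 1.4 kcal/mol. For the 50 steps counted in this class alone the correction has a median of -1.2 kcal/mol and spans -1.7 kcal/mol to -1.0 kcal/mol in four cases of five; this step's own correction lies inside that range. On a further step of the class the estimate of the reaction energy with zero-point energy is its electronic reaction energy less 1.2 kcal/mol, give or take 0.5 kcal/mol, as far as that range reaches from the median; it is the correction's spread that the margin measures: how accurate the reaction energy is at this level is another matter. For this step the coarser estimate is -36.5 kcal/mol, the computed value -33.9 kcal/mol: 2.6 kcal/mol away, outside the coarser rule's margin of 1.4 kcal/mol. With the class's median, -32.7 kcal/mol less 1.2 kcal/mol, the estimate for this step, -33.9 kcal/mol, meets the computed value to the tenth; on this step the class's rule is the closer of the two.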